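Let us write the step on the board: `CCOC([C@](O)(C[C:3](=[CH2:7])C(=O)OCC)C(F)(F)F)=O.C[CH:9]C>>C(F)(F)([C@@](O)(C[C:3](C(=O)OCC)[CH2:7][CH:9](C)C)C(=O)OCC)F`. We take the neighbours of the reacting atoms in turn. C7 is the methylene end of the double bond and bears two hydrogens. C3, the other alkene carbon, carries an ester group and a methylene link. That link joins it to a carbon bearing a hydroxyl group, a trifluoromethyl group and a second ester group. C9, the radical carbon of the isopropyl radical, carries two methyl groups and one hydrogen.

As drawn, the step is an addition of a carbon radical at the methylene carbon of an alkene that bears a carbonyl group.

Counting bonds on the drawing, C7-C9 is the one new bond, and no drawn bond breaks. C7-C3 becomes a single bond. In the product as drawn, C3 is the radical carbon, and the ester group sits on it.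

Now we have questions for the board. How close are C7 and C9 in the transition structure? How far has C7-C3 stretched there? The optimised structure has C7-C9 at 2.36 Å at the transition state and a C7-C3 distance of 1.35 Å in the transition state. Beside these two we set a C7-C3 distance of 1.33 Å at the reactant end of the path and a C7-C3 distance of 1.49 Å at the product end of the path. For the new bond we read a C7-C9 distance of 1.55 Å at the end of the path.

What remains are the energies: what is the barrier, and where does the step finish? For these numbers, barriers start from the complex of both partners, as gas-phase electronic energy. Both geometries and energies were computed with OrbMol v2, which is a neural network potential. The computation shows a 2.2 kcal/mol barrier. For the step as a whole we have a reaction energy of -31.7 kcal/mol from start to end of the path. One arrangement and conformer of the partners was followed, and a lower one is not ruled out. The potential aims to copy ωB97M-V with def2-TZVPD.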